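You are looking over the shoulder of a forecaster who saw the structures and the bonds that change, and who saw not one number of the calculation. Here is the step as drawn: `N([C@H]1[C@H](c2ccc(cc2)Cl)CCNC1)C(c1cc(-c2c(Cl)cnn2C)[c:4]([Cl:5])n1C)=O.C[S-:2]>>O=C(N[C@@H]1CNCC[C@H]1c1ccc(Cl)cc1)c1cc(-c2c(cnn2C)Cl)[c:4](n1C)[S:2]C.[Cl-:5]`. In the substrate, C4 is a pyrrole carbon bonded to the ring nitrogen and to Cl5. The methanethiolate brings S2. C4-S2 forms and C4-Cl5 breaks.

As drawn, the step is an attack by an anionic nucleophile at a halogen-bearing aromatic carbon.

How high should the climb be? The forecaster reasoned that a pyrrole ring was electron-rich and that C4 was a poor electrophile. It thought the carboxamide, the chloropyrazole and the chlorine would offer modest help. The forecaster expected the N-methyl group and the twisted pyrazole to raise the barrier somewhat. The forecaster reasoned that the methanethiolate would rest on the amide or piperidine hydrogens and would have to give up that binding to reach C4. It thought sulfur a soft partner for aromatic carbon.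

And the lengths at the transition state? The forecaster judged sulfur and chlorine alike in size and expected a fairly central transition state. It reasoned that the ring would resist taking up charge, so that C4-S2 would need substantial bonding before chloride could go. The forecaster expected C4-Cl5 to be clearly stretched.

Now over to the calculation. The neural network potential OrbMol v2 provided the geometries and energies. Throughout, gas-phase free energy (1 atm, 298 K, Grimme's treatment of low modes) is meant, measured from the complex of the two partners, save where noted.

How high is the saddle point? You get a barrier of 12.9 kcal/mol. The blind guess of 27.0 kcal/mol for the barrier was 14.1 kcal/mol too high. And the step as a whole? It carries a -32.5 kcal/mol reaction energy between the minima at either end, with the products still together as one complex. The path was followed from a single starting conformer.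

Now turn to the two bonds. Wiberg bond orders and charges are those of GFN2-xTB. On the sulfur side, the computation shows C4-S2 at 1.75 Å in the path's last minimum and C4-S2 measuring 2.31 Å in the transition state. The forecast of 2.12 Å for C4-S2 came out 0.19 Å too short. The same picture carries a C4-S2 bond order of 0.41.

What about the chlorine side? Here the saddle point shows a C4-Cl5 bond order of 0.89. For the length, you can set C4-Cl5 measuring 1.71 Å in the path's first minimum beside C4-Cl5 at 1.80 Å at the saddle point. The guess of 2.15 Å for C4-Cl5 turned out 0.35 Å too long. The potential imitates ωB97M-V with def2-TZVPD. A shift fitted to DFT on similar steps lowered the energy of the saddle point by three tenths of a kcal/mol.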